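Notes to self on the nitrone plus cyclopropene cycloaddition, `C/[N+:7]([O-:5])=[CH:6]/C1CC1.C1[CH:2]=[CH:1]1>>C[N:7]1[O:5][C@@H:1]2C[C@@H:2]2[C@H:6]1C1CC1`.

Start with what the drawings show. In `C/[N+:7]([O-:5])=[CH:6]/C1CC1` the reacting atoms are C6, N7 and O5. C6 is a methine carbon that carries a cyclopropyl group. N7 carries a methyl group and the formal positive charge. O5 carries the formal negative charge and is bonded to N7 alone. In `C1[CH:2]=[CH:1]1` C1 and C2 are the two alkene carbons; each has one hydrogen, and both are tied to the same methylene carbon. That methylene carbon closes the small carbocycle of the cyclopropene. The product `C[N:7]1[O:5][C@@H:1]2C[C@@H:2]2[C@H:6]1C1CC1` keeps both cyclopropane rings. One hangs from C6 as a substituent. The other is fused onto the newly closed heterocycle along the bond between C1 and C2.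

Bond bookkeeping next. C6-C2 forms and O5-C1 forms. C6-N7 drops to a single bond, and C2-C1 drops to a single bond. At the transition state the reacting atoms C1, C2, C6, N7 and O5 make a ring of five atoms, and the arrangement followed here is the endo one.

Questions to carry along the path. Does it run through an intermediate? Where on the path does the transition state lie? How far have the two new bonds come there, relative to one another? How high is the barrier?

Two conventions are needed for what comes next: by bond order is meant the Wiberg bond order in the IAO basis, and the level is B3LYP-D3(BJ)/def2-SVP in the gas phase and the energies are given in electronic energy, unless something else is named; a barrier is counted from the complex of the two partners.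

On the overall shape, the path runs in one stage.

Now walk from the reactant end and watch the two gaps between the partners, carbon to carbon and oxygen to carbon. 25% into the stretch of the path in which the bonds change, the electronic energy at B3LYP-D3(BJ)/def2-SVP in the gas phase stands at 9.3 kcal/mol above the complex of the two partners; C6-C2 is 2.47 Å long (bond order 0.15), O5-C1 is 2.34 Å long (0.16).

The top of the path is the next thing to locate. In the calculation, the transition state comes at 40% of the stretch of the path in which the bonds change, and judged by how far the bond changes have come, the transition state is early. As for the two new bonds, at the transition state, C6-C2 and O5-C1 are about equally far along.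

The height of that saddle point comes out as a barrier of 11.3 kcal/mol in electronic energy above the complex of the two partners at B3LYP-D3(BJ)/def2-SVP in the gas phase. A single point on the same geometry yields a barrier of 14.1 kcal/mol in electronic energy above the complex of the two partners at ωB97M-V/def2-TZVP//B3LYP-D3(BJ)/def2-SVP in the gas phase.

Past the top, the midpoints of the two new bonds are worth noting down. The computed bond orders say that C6-C2 is half changed at 53% of the stretch of the path in which the bonds change, and that O5-C1 is half changed at 57% of that stretch.

What remains is a look at the product side, again at the same two contacts and at the energy. 76% into the stretch of the path in which the bonds change, the electronic energy at B3LYP-D3(BJ)/def2-SVP in the gas phase stands at 8.9 kcal/mol below the complex of the two partners; C6-C2 is 1.79 Å long (bond order 0.80), O5-C1 is 1.81 Å long (0.72).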